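The one bond to make in `C/[N:3]=[CH:5]\[C:6](C)=[C:4](/C)O>>C[N:3]1[CH:5]=[C:6](C)[C:4]1(C)O` is C4-N3, and the three bonds to rework are C4-C6, C6-C5 and C5-N3. What is called its class here: steps of two public data sets, computed anew, whose bonds form, break and change in order between the same elements and in the same pattern as this one's.

Notes on the molecule itself. The reactant is a neutral open chain whose four reacting atoms run in the order N3, C5, C6, C4. One end is an imine: N3 is double-bonded to C5 and carries a methyl group. The other end is an enol: C4 is double-bonded to C6 and carries a methyl group and a hydroxyl group. C5 bears one hydrogen, C6 bears a methyl group, and a single bond, C6-C5, links the two halves of the chain. There are eight heavy atoms on each side of the arrow: six carbons, one nitrogen and one oxygen. Neither side has a formal charge.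

N3 and C4 are the two ends of the chain, so joining them closes a ring. C4-N3 forms. C4-C6 drops to a single bond. C5-N3 drops to a single bond. C6-C5 rises to a double bond. No bond breaks outright, no hydrogen changes its atom and nothing leaves: product and reactant are isomers, and the hydroxyl group stays where it was drawn. At the saddle point the reacting atoms form a ring of four atoms.

The product is new in its four-membered ring of N3, C5, C6 and C4, with one double bond, between C5 and C6. N3 now has three single bonds, to its methyl group, C5 and C4. C4 has four single bonds, to its methyl group, its hydroxyl group, C6 and N3.

Both barriers are electronic energies in the gas phase, counted from the minimum at the reactant end of the path, on geometries from B3LYP-D3(BJ)/def2-SVP. This step's barrier is 52.4 kcal/mol at M06-2X/def2-TZVP and 50.1 kcal/mol at ωB97M-V/def2-TZVP: it moves by -2.3 kcal/mol. The 261 steps of its class computed alike show -1.6 kcal/mol in the median for that change, eight of ten between -2.2 kcal/mol and -1.2 kcal/mol: this step lies under the lower end of that span. A next step of this class computed alike: its barrier at M06-2X/def2-TZVP plus the class's median, give or take 0.6 kcal/mol, is what to expect at ωB97M-V/def2-TZVP: it held in eight of ten or more of these steps. For this step the sum is 50.8 kcal/mol and the barrier at ωB97M-V/def2-TZVP 50.1 kcal/mol: 0.7 kcal/mol apart, outside the allowance; taken as it is, the barrier at M06-2X/def2-TZVP misses that at ωB97M-V/def2-TZVP by 2.3 kcal/mol; this step is itself among the 261 steps counted.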